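Which bonds have to be made and broken? Read them off `CC[C:2](C)=[N+:7]=[N-:3].N#C[C:5]#[C:6]C#N>>CC[C@@:2]1(C)[N:7]=[N:3][C:6](C#N)=[C:5]1C#N`: C2-C5 and N3-C6 form. Does any bond break outright? None does, and you can check that by following each atom across the arrow. C2-N7 drops to a single bond, and C5-C6 drops to a double bond. N7-N3 is drawn as a double bond on both sides of the arrow, so the drawing alone tells you nothing new about it.

Now take the two partners in turn. The first holds a chain of three atoms, C2, N7 and N3, joined by two double bonds. C2 carries a methyl group and an ethyl group, N7 has a positive formal charge, and N3 has a negative one. The second partner has the triple bond C5-C6 at its centre, with a cyano group on each of these two carbons.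

Which atoms meet? The two ends of the three-atom chain each take one alkyne carbon: C2 bonds to C5, and N3 bonds to C6. N7, the middle atom, takes no new partner. The methyl, ethyl and cyano groups stay outside the list of changing bonds.

What do you get? Count round the product: C2, N7, N3, C6, C5 and back to C2, a five-membered ring. Both formal charges are gone as drawn. The ring holds two double bonds, one between N7 and N3, the other between C5 and C6, and each of those carbons keeps its cyano group. C2 now has four different neighbours, namely methyl, ethyl, N7 and C5, so it is a stereocentre, and the product is drawn as one of its two mirror forms.

Both new bonds are made in the same step, and at its transition state the reacting atoms form a ring of five atoms. So how high is the barrier on the way there?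

Energies are electronic, at B3LYP-D3(BJ)/def2-SVP; the barrier is counted from the complex of the two partners; each number in a solvent rests on single points at the gas-phase geometries and is set against the gas phase; 0.5 kcal/mol or less counts as about the same. The calculation gives this step a barrier of 7.0 kcal/mol in the gas phase. With the conductor-like model, acetonitrile lowers the barrier by 3.0 kcal/mol; toluene lowers it by 1.6 kcal/mol. With SMD, acetonitrile lowers the barrier by 2.9 kcal/mol; toluene lowers it by 1.1 kcal/mol. For each solvent the two continuum models, the conductor-like one and SMD, give barriers within 0.5 kcal/mol of each other. By charge is meant the IAO charge. The labelled atoms are C2, N7 and N3 of the three-atom chain and C5 and C6, the two alkyne carbons, and the bonds that change at them are C2-C5, N3-C6, C2-N7, C5-C6 and N7-N3. The labelled atoms bear about as much charge, whatever its sign, at the transition state as at the reactant end of the path. Take 100 steps computed alike whose labelled atoms bear about as much charge, signs aside, at the transition state: acetonitrile in the conductor-like model lowers the barrier in 51 of them, leaves it about the same in 33 and raises it in 16; this step is among the 51 with the lower barrier; in SMD acetonitrile lowers this step's barrier.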